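We start at the reactant end of the path, with every bond as the structures draw it. The reaction as drawn is `[CH:9]#[N+:7][CH2-:4].CCC(=O)[C:3](C)=[CH2:2]>>CCC(=O)[C@:3]1(C)[CH2:4][N:7]=[CH:9][CH2:2]1`.

As drawn, from left to right, this step is a 1,3-dipolar cycloaddition of a nitrile ylide to an alkene.

Let us read the left side slowly. One partner is `[CH:9]#[N+:7][CH2-:4]`. Its carbon C9 carries one hydrogen and is joined by a triple bond to N7. N7 carries the formal positive charge and is bonded to C4, a methylene carbon with the formal negative charge. The other partner is `CCC(=O)[C:3](C)=[CH2:2]`. Its double bond runs between C2, a methylene end, and C3. C3 carries a methyl group and a carbonyl group, and that carbonyl group bears an ethyl group.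

On the right we have `CCC(=O)[C@:3]1(C)[CH2:4][N:7]=[CH:9][CH2:2]1`. As drawn, that molecule holds a five-membered ring of four carbons and one nitrogen. Going round it from C3, we pass C4, N7, C9 and C2, and come back to C3. In the ring, N7 is bonded to C4 by a single bond and to C9 by a double bond. The formal charges are gone from this drawing. C9 keeps its one hydrogen, and C4 and C2 keep their two each.

Two bonds form, C9-C2 and C4-C3. C9-C2 joins the carbon with one hydrogen to the methylene end of the double bond. C4-C3 joins the methylene carbon on N7 to the carbon that bears the methyl and carbonyl groups. C2-C3 drops to a single bond.

Now for the path itself, and here unless the sentence names something else, read every energy as electronic energy at B3LYP-D3(BJ)/def2-SVP in the gas phase and every barrier as measured from the complex of the two partners. Throughout, bond orders are Wiberg bond orders in the IAO basis and charges are IAO charges.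

Take the atoms C9 and C2, and the atoms C4 and C3. At 24% of the stretch of the path in which the bonds change, the electronic energy at B3LYP-D3(BJ)/def2-SVP in the gas phase is 5.4 kcal/mol above the complex of the two partners, with C9-C2 at 2.40 Å (bond order 0.22), C4-C3 at 2.70 Å (0.11).

Where does the transition state lie? The transition state comes at 31% of the stretch of the path in which the bonds change.

How high does it stand? The calculation gives a 5.8 kcal/mol barrier above the complex of the two partners, in electronic energy at B3LYP-D3(BJ)/def2-SVP in the gas phase. Beside it stands an 8.2 kcal/mol barrier above the complex of the two partners, in electronic energy at ωB97M-V/def2-TZVP//B3LYP-D3(BJ)/def2-SVP in the gas phase.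

How far have the bond changes come at the transition state? Judged by how far the bond changes have come at the transition state, 22% on average (under 40% early, over 60% late), the transition state is early; the per cent of the stretch says where it lies on the way, which is another measure. The path runs in one stage.

The transition state has the s-trans shape, with the oxygen of the carbonyl group on C3 on the side of its bond to C3 away from the double bond C2-C3.

We go on along the path and look again at C9 and C2, and at C4 and C3. At 99% of the stretch of the path in which the bonds change, the electronic energy at B3LYP-D3(BJ)/def2-SVP in the gas phase is 51.8 kcal/mol below the complex of the two partners, with C9-C2 at 1.53 Å (bond order 1.00), C4-C3 at 1.78 Å (0.85).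

The point at 99% of that stretch is not the path's end: its energy stands 8.5 kcal/mol above the minimum at the product end of the path. The calculation puts the whole step at a reaction energy that comes to -60.3 kcal/mol between the minima at the two ends of the path, in electronic energy at B3LYP-D3(BJ)/def2-SVP in the gas phase. With the geometries unchanged, a better level, ωB97M-V/def2-TZVP, gives this step a reaction energy of -68.2 kcal/mol.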